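On seeing the two structures the forecaster thought first of the carbon with the negative charge as the most reactive centre. The reaction as drawn is `C[C:8]#[N+:4][CH2-:3].O=[N+]([O-])[C:1]1=[CH:9]CCCC1>>C[C:8]1=[N:4][CH2:3][C@:1]2([N+](=O)[O-])CCCC[C@H:9]12`. As drawn, from left to right, this step is a 1,3-dipolar cycloaddition of a nitrile ylide to an alkene. Partner A is `[CH2-:3][N+:4]#[C:8]C`, which bears C3, N4 and C8, and partner B is `O=[N+]([O-])[C:1]1=[CH:9]CCCC1`, which bears C1 and C9.

What can be read off the drawing with certainty? C3 carries a formal negative charge and N4 a formal positive one. C8 is triple-bonded to N4 and bears a methyl group. C1 bears the nitro group and is double-bonded to C9. Two bonds form, C8-C9 and C3-C1. The product holds a five-membered ring fused to a six-membered ring. Beyond the drawing, three things have to be known: how hard the step is, how long the two new contacts are at the saddle point, and where on the path that point lies.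

The forecaster reasoned that the strongest nucleophilic character should sit on C3 and the strongest electrophilic character on C9, but was probably mistaken about C3, since the nucleophilic end of such a nitrile ylide is usually the nitrile carbon, C8. The forecaster argued that joining C3 to C1 and C8 to C9 would run against that supposed polarisation. The forecaster judged that the nitro group and the ring carbon on C1 would also make the approach of C3 costly. Both effects should push the barrier up, and the forecaster expected the reactivity of the ylide to limit the cost. The forecaster expected C3 to lead since, as the supposed nucleophilic end, it should be the most reactive centre. The C3-C1 distance should therefore be the shorter of the two at the saddle point. The forecaster reasoned that the C8-C9 contact would lag because, on the same probably mistaken picture of the ylide, both atoms were electrophilic in character. The forecaster expected an early saddle point since the step should run strongly downhill with the bonds only partly formed.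

Each of these points needs a number, and the height of the pass comes before anything else. Unless something else is named, barriers are counted from the separated molecules and given in electronic energy, in the gas phase, at PBE0-D3(BJ)/def2-TZVP//B3LYP-D3(BJ)/def2-SVP. The calculation arrives at a barrier of 4.0 kcal/mol above the complex of the two partners, in electronic energy at PBE0-D3(BJ)/def2-TZVP//B3LYP-D3(BJ)/def2-SVP in the gas phase. The same saddle point carries a barrier of -1.1 kcal/mol above the separated molecules, in electronic energy at PBE0-D3(BJ)/def2-TZVP//B3LYP-D3(BJ)/def2-SVP in the gas phase. The blind forecast of 12.0 kcal/mol for the barrier in electronic energy above the separated molecules at PBE0-D3(BJ)/def2-TZVP//B3LYP-D3(BJ)/def2-SVP in the gas phase turned out 13.1 kcal/mol too high. The minus sign means that the saddle point lies below the separated molecules, which first bind to a complex 5.1 kcal/mol below them.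

How much does the whole step release? It closes with a reaction energy of -75.7 kcal/mol between the separate, relaxed molecules of the two sides, in electronic energy at PBE0-D3(BJ)/def2-TZVP//B3LYP-D3(BJ)/def2-SVP in the gas phase.

Next the geometry: how far apart do the reacting atoms stand at the saddle point? The optimised structure has C8-C9 measuring 2.24 Å at the transition state. The forecast of 2.50 Å for C8-C9 turned out 0.26 Å too long. The other contact comes to C3-C1 measuring 2.79 Å. The forecast of 2.20 Å for C3-C1 turned out 0.59 Å too short. C8-C9 at the transition state, 2.24 Å, is shorter than C3-C1, 2.79 Å. For scale, the path ends with C8-C9 measuring 1.53 Å at the product end of the path and C3-C1 measuring 1.55 Å.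

What does it cost to bring the partners into that shape? The electronic distortion energy of partner A at B3LYP-D3(BJ)/def2-SVP in the gas phase, 6.9 kcal/mol, and that of partner B, 6.1 kcal/mol, are about the same. Against this cost stands an electronic interaction energy of -15.6 kcal/mol between the two distorted partners at the transition state at B3LYP-D3(BJ)/def2-SVP in the gas phase.

Is this one event or several? The path runs in one stage, and the saddle point has a single imaginary frequency of 233i cm-1. Which contact carries that motion? Of the stretching of the two forming bonds in the imaginary mode, C8-C9 makes up 61%.

A distance is only one measure, so how much bond is there at this point? By bond order is meant the Wiberg bond order in the IAO basis, by charge the IAO charge, at B3LYP-D3(BJ)/def2-SVP. The saddle point shows a bond order of 0.29 for C8-C9 at the transition state and a bond order of 0.12 for C3-C1. The bonds already present in the partners stand at a bond order of 1.53 for C9-C1 and a bond order of 1.52 for C3-N4. C8-C9 has made 29% of its change in bond order, and C3-C1 has made 12% of its change in bond order. On average the two forming bonds stand at 20% of their change in bond order, and the calculation assigns a synchronicity of 0.60 at the transition state. Along the path C3-C1 lags behind C8-C9.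

Where on the path does the saddle point lie? The blind forecast that the transition state would be early holds: the saddle point is early.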